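Take the reaction as drawn, and look at the groups on its reacting atoms: `CC(=O)[C:7]#[N+:8][N-:5]C.C1C[C:3](=[O:2])C1>>CC(=O)[C:7]1=[N:8][N:5](C)[C:3]2(CCC2)[O:2]1`.

The step drawn here, read from left to right, is a 1,3-dipolar cycloaddition of a nitrile imine to a carbonyl group.

What sits on the left-hand molecule? C7 carries an acetyl group and is joined by a triple bond to N8, which bears a formal plus charge. N8 is joined to N5, which bears a formal minus charge and a methyl group. And its partner? You are looking at a ketone: C3 carries O2 by a double bond, and C3 is a member of a four-membered carbon ring, with a methylene group on either side of it.

What stands on the right? One neutral molecule, holding a new five-membered ring of C7, O2, C3, N5 and N8. Which bonds are new? Two bonds form: C7-O2 and N5-C3. Which are gone? No bond breaks outright. O2-C3 drops to a single bond, and C7-N8, triple on the left, is drawn double on the right. The formal charges on N8 and N5 have vanished from the drawing. C3 now belongs to two rings, the four-membered one and the new one, and it carries both O2 and N5.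

By reaction energy is meant the difference between the separate, relaxed molecules of the two sides; both levels are run on one set of geometries, from B3LYP-D3(BJ)/def2-SVP; electronic energies in the gas phase are used throughout.

At B3LYP-D3(BJ)/def2-SVP this step's reaction energy is -49.0 kcal/mol; at B3LYP-D3(BJ)/def2-TZVP it is -41.6 kcal/mol; the shift is +7.4 kcal/mol.

For this class (67 counted steps), the median shift is +6.4 kcal/mol, with eight of ten between +5.2 kcal/mol and +7.9 kcal/mol; this step is among those counted and lies inside that span.

Given a further step of the class, add 6.4 kcal/mol to the value at B3LYP-D3(BJ)/def2-SVP, and the result estimates that step's reaction energy at B3LYP-D3(BJ)/def2-TZVP, with a margin of 1.5 kcal/mol (how far that span reaches from its median); that margin is on the change of level alone.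

On this step: -49.0 kcal/mol plus 6.4 kcal/mol gives -42.6 kcal/mol, against -41.6 kcal/mol at B3LYP-D3(BJ)/def2-TZVP; the two values lie 1.0 kcal/mol apart, inside the margin. For steps of this kind the more reliable ωB97M-V/def2-TZVP puts the reaction energy about 13 kcal/mol lower than B3LYP-D3(BJ)/def2-TZVP does, which would make it about -55 kcal/mol for this step.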